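Student: How high is the barrier for this ring to come apart, and which number should I call the barrier?

Tutor: Start with the drawing: `O=[c:8]1[o:4][n:2][c:7](-[c:5]2cccc(Cc3ccccc3)c2)[o:9]1>>O=[C:8]=[O:4].c1ccc(Cc2ccc[c:5]([N:2]=[C:7]=[O:9])c2)cc1`. The ring has five atoms: C8, O4, N2, C7 and O9. C8 carries the exocyclic carbonyl oxygen and sits between O4 and O9. N2 is bonded to O4 and to C7, and C7 carries the aryl group through C5. That aryl ring has a benzyl group meta to C5.

As drawn, from left to right, this step is a loss of carbon dioxide from a dioxazolone to an isocyanate (the Lossen type).

Comparing the two sides, C5-N2 forms, while C5-C7, N2-O4 and C8-O9 break. O4 stays on C8 in the carbon dioxide, and O9 stays on C7 in the isocyanate.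

The forecaster pictured all of this as one concerted motion. It reasoned that the weak nitrogen-oxygen bond would drive the process. It also reasoned that organising the aryl shift and the loss of carbon dioxide in one geometry should add cost. For the overall energy, the forecaster expected a release of energy because carbon dioxide and an aryl isocyanate would be very stable products. It reasoned that the double bonds of the products would repay the bonds broken.

How high, then, is the saddle point? Energies are given in electronic energy at ωB97M-V/def2-TZVP//B3LYP-D3(BJ)/def2-SVP in the gas phase, unless something else is named, and a barrier is counted from the reactant at its lowest located minimum. The calculation gives a barrier of 45.0 kcal/mol in electronic energy above the reactant at its lowest located minimum at ωB97M-V/def2-TZVP//B3LYP-D3(BJ)/def2-SVP in the gas phase. As for that height, the blind forecast of 36.0 kcal/mol for the barrier in electronic energy above the reactant at its lowest located minimum at ωB97M-V/def2-TZVP//B3LYP-D3(BJ)/def2-SVP in the gas phase lies 9.0 kcal/mol under the calculated value.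

That is one number for one saddle point, and the same saddle point can be quoted in other kinds of energy. Zero-point energy comes in first. The step then has a barrier of 41.8 kcal/mol in electronic energy with zero-point energy above the reactant at its lowest located minimum at ωB97M-V/def2-TZVP//B3LYP-D3(BJ)/def2-SVP in the gas phase. Enthalpy is the next kind, with a barrier of 42.5 kcal/mol in enthalpy above the reactant at its lowest located minimum at ωB97M-V/def2-TZVP//B3LYP-D3(BJ)/def2-SVP in the gas phase. Free energy comes after that, and going from electronic energy to free energy (harmonic, 1 atm) at B3LYP-D3(BJ)/def2-SVP in the gas phase lowers the barrier, counted from the reactant at its lowest located minimum, by 3.7 kcal/mol. Counted in full, this is a barrier of 41.3 kcal/mol in free energy (harmonic, 1 atm) above the reactant at its lowest located minimum at ωB97M-V/def2-TZVP//B3LYP-D3(BJ)/def2-SVP in the gas phase.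

The treatment of low modes after Grimme gives each vibration an entropy between that of a harmonic oscillator and that of a free rotor, closer to the rotor the softer the vibration, while zero-point energy and enthalpy stay harmonic. With that treatment the step has a barrier of 41.3 kcal/mol in free energy (low modes after Grimme, 1 atm) above the reactant at its lowest located minimum at ωB97M-V/def2-TZVP//B3LYP-D3(BJ)/def2-SVP in the gas phase. The standard state is the last thing to change. The step then has a barrier of 41.3 kcal/mol in free energy (low modes after Grimme, 1 M) above the reactant at its lowest located minimum at ωB97M-V/def2-TZVP//B3LYP-D3(BJ)/def2-SVP in the gas phase.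

Now to where the step leads. The path ends with a reaction energy of -42.3 kcal/mol in electronic energy between the minima at the two ends of the path at ωB97M-V/def2-TZVP//B3LYP-D3(BJ)/def2-SVP in the gas phase. The same path also has a reaction energy of -47.6 kcal/mol in electronic energy between the minima at the two ends of the path at B3LYP-D3(BJ)/def2-SVP in the gas phase. The two sides show a reaction energy of -37.8 kcal/mol in electronic energy between the separate, relaxed molecules of the two sides at ωB97M-V/def2-TZVP//B3LYP-D3(BJ)/def2-SVP in the gas phase. The blind forecast of -55.0 kcal/mol for the reaction energy in electronic energy between the separate, relaxed molecules of the two sides at ωB97M-V/def2-TZVP//B3LYP-D3(BJ)/def2-SVP in the gas phase lies 17.2 kcal/mol under the calculated value.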